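`c1c(C[O:6][C@@H:5]2[O:9][C@@H:11]([C@H:2]([C@H:4]([OH:1])[C@H:10]2[OH:3])[OH:7])[C:8](=O)O)c2c(cc(O)cc2)oc1=O`

The part that moves is the sugar ring C11-C2-C4-C10-C5-O9, a saturated ring of carbons closed by the ring oxygen O9. It belongs to a coumarin glucuronide: `c1c(C[O:6][C@@H:5]2[O:9][C@@H:11]([C@H:2]([C@H:4]([OH:1])[C@H:10]2[OH:3])[OH:7])[C:8](=O)O)c2c(cc(O)cc2)oc1=O`. A neural network potential named OrbMol v2 yielded coordinates and energies.

Walk round the ring and read what hangs on it. C11 is bonded to O9 and carries the carboxylic acid through C8. C2, C4 and C10 each carry a hydroxyl group, O7, O1 and O3 in that order. C5 is the acetal carbon, with the ring oxygen O9 and the outer oxygen O6 both on it. From O6 a methylene group leads to the coumarin, a fused pair of rings holding a lactone and a phenol hydroxyl group. The coumarin lies outside the moving ring and hangs from C5 as a passenger. Every bond stays as drawn from start to end, and the whole story lies in the shape of the sugar ring.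

What happens here is a tetrahydropyran ring passing out of its chair.

The drawing leaves several things open. In the starting chair, which way does each of the five substituents point, axial or equatorial? What shape does the ring reach at the end of the step? How deep is its puckering along the way? What does the trip cost, and where does the end stand against the start?

Take the shape first. The chair is the one in which C8 on C11 is equatorial, O7 on C2 is equatorial, O1 on C4 is equatorial, O3 on C10 is equatorial and O6 on C5 is equatorial. From the chair the ring moves to a boat-like form. The ring's puckering amplitude is 0.58 Å in the chair, 0.54 Å in the transition state and 0.69 Å in the boat-like form.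

Now the energies.

The zero is the starting form, with gas-phase electronic energy, unless noted.

The step takes a 5.4 kcal/mol barrier in electronic energy and a free energy barrier of 5.9 kcal/mol at 298 K (Grimme's treatment of low modes).

The path started from one initial conformer.

Counted from the start, the final form is 3.5 kcal/mol higher in electronic energy.

The potential approximates ωB97M-V with def2-TZVPD.

The boat-like form is held in place by 1.9 kcal/mol in electronic energy for the reverse step. The free energy of the step at 298 K comes to 3.9 kcal/mol.

The other chair lies beyond this step and was not calculated.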